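At the reactant end of the path stands `C=N/[N:9]=[CH:8]\[C-:1]=[NH2+:7]`, an open chain in which every bond still has the place it has in the drawing. The chain begins with a methylene group doubly bonded to a nitrogen atom. That nitrogen is singly bonded to N9, and N9 is doubly bonded to C8. C8 carries the hydrogen H8 and is linked by a single bond to C1. C1 bears a formal negative charge, and its double bond runs to N7, which bears a formal positive charge and two hydrogen atoms. The product is `C=N[NH:9][C:8]#[C:1][NH2:7]`. Reading one drawing against the other gives the list of changes. H8 leaves C8 and arrives at the neighbouring N9: C8-H8 breaks and N9-H8 forms. In the drawn structures N9-C8 drops to a single bond, and so does C1-N7, while the link between C1 and C8 becomes a triple bond and both formal charges vanish. The moving hydrogen passes between two atoms that are directly bonded to each other, so H8, C8 and N9 form a three-membered ring at the transition state. C1-N7 lies outside that ring.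

Several questions are open. Where does H8 stand between its two partners at successive points of the path? Where on the path does the transition state lie? Do the bonds change in one stage or in several? How high is the barrier?

Two conventions are needed at this point. For everything that concerns bonding, the bond orders are of Wiberg's kind, in the IAO basis and the charges are IAO charges. For the energies, energies are given in electronic energy at B3LYP-D3(BJ)/def2-SVP in the gas phase, unless something else is named, and a barrier is counted from the minimum at the reactant end of the path.

The thing to look at near the reactant end is the position of H8 relative to C8 and N9, and the calculation shows that at 10% of the stretch of the path in which the bonds change the electronic energy at B3LYP-D3(BJ)/def2-SVP in the gas phase is 37.7 kcal/mol above the minimum at the reactant end of the path, with N9-H8 at 1.69 Å (bond order 0.06), C8-H8 at 1.13 Å (0.81).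

What to look at next is the summit of the profile. In the computed path the transition state lies at 52% of the stretch of the path in which the bonds change. There the three-membered ring can be inspected directly: at 52% of the stretch of the path in which the bonds change the electronic energy at B3LYP-D3(BJ)/def2-SVP in the gas phase is 57.0 kcal/mol above the minimum at the reactant end of the path, with N9-H8 at 1.35 Å (bond order 0.37), C8-H8 at 1.27 Å (0.45). As a description of that position, judged by how far the bond changes have come, the transition state is central. The two bonds to H8 each have a midpoint of their own. For the bond to carbon, C8-H8 reaches half of its change at 51% of the stretch of the path in which the bonds change. For the bond to nitrogen, N9-H8 reaches half of its change at 58% of that stretch. On the question of stages, along the path the bonds change in one stage.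

The height of the summit is the barrier of the step. The path's own profile yields a barrier of 57.0 kcal/mol in electronic energy above the minimum at the reactant end of the path at B3LYP-D3(BJ)/def2-SVP in the gas phase. A single-point evaluation on the same geometries gives a barrier of 61.6 kcal/mol in electronic energy above the minimum at the reactant end of the path at ωB97M-V/def2-TZVP//B3LYP-D3(BJ)/def2-SVP in the gas phase.

Beyond the summit the object of interest is again H8, now on the nitrogen side of the ring. Close to the product end, at 91% of the stretch of the path in which the bonds change the electronic energy at B3LYP-D3(BJ)/def2-SVP in the gas phase is 33.5 kcal/mol above the minimum at the reactant end of the path, with N9-H8 at 1.10 Å (bond order 0.78), C8-H8 at 1.53 Å (0.07).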